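Let us put the two partners on the board: the diazo compound `C=C[C:5](C(=O)OC)=[N+:4]=[N-:8]` and the terminal alkyne `CCOC[C:1]#[CH:9]`. In the diazo compound, C5 carries the vinyl group and the ester group, N4 is the central nitrogen and N8 the terminal one. In the alkyne, C1 carries the ethoxymethyl group and C9 carries the hydrogen. The two ends of the diazo unit, C5 and N8, each have to find a carbon of the triple bond, and the alkyne can offer its two carbons in two ways.

One way is drawn `C=C[C:5](C(=O)OC)=[N+:4]=[N-:8].CCOC[C:1]#[CH:9]>>C=C[C@@:5]1(C(=O)OC)[N:4]=[N:8][C:1](COCC)=[CH:9]1`. Here C5-C9 forms and N8-C1 forms, and the substituted carbon lands on nitrogen. The other way is drawn `C=C[C:5](C(=O)OC)=[N+:4]=[N-:8].CCOC[C:1]#[CH:9]>>C=C[C@:5]1(C(=O)OC)[N:4]=[N:8][CH:9]=[C:1]1COCC`. Here C5-C1 forms and N8-C9 forms, and the substituted carbon lands on carbon, on C5. Each path makes two new bonds and closes a ring of five atoms: C5, N4, N8 and the two alkyne carbons. In both drawn products C5-N4 drops to a single bond, and C1 and C9 stay joined by a double bond.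

The fork leaves us with three open questions. What do the new bonds look like at each transition state? How high is each barrier from the common zero? And where do the two ring products lie?

On both paths the reacting atoms form a ring of five atoms at the transition state, and the ester carbonyl group is s-trans to the reacting C5-N4 double bond. Take the substituted carbon at nitrogen path to its saddle point: the optimised structure has C5-C9 at 2.21 Å and N8-C1 at 2.19 Å at the transition state of the substituted carbon at nitrogen path. How far have these bonds come? Bond orders are Wiberg bond orders in the IAO basis, at B3LYP-D3(BJ)/def2-SVP. C5-C9 stands at 31% of its change in bond order at the transition state of the substituted carbon at nitrogen path, and N8-C1 stands at 28% of its change in bond order.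

Now the other pairing of atoms, where the saddle point has C5-C1 at 2.32 Å and N8-C9 at 2.10 Å at the transition state of the substituted carbon at carbon path. C5-C1 stands at 27% of its change in bond order, and N8-C9 stands at 32% of its change in bond order. Where do these two structures stand on the way from the partners to the rings? The transition state is early in both paths.

We turn to the energies. The setting, unless another is named: electronic energy, ωB97M-V/def2-TZVP//B3LYP-D3(BJ)/def2-SVP, the gas phase, with a barrier measured from the separated molecules. How high are the two barriers? In the calculation, the barrier in electronic energy above the separated molecules at ωB97M-V/def2-TZVP//B3LYP-D3(BJ)/def2-SVP in the gas phase on the substituted carbon at nitrogen path, 19.4 kcal/mol, and that on the substituted carbon at carbon path, 20.0 kcal/mol, are about the same. What gap do we write between them on the board? The barrier in electronic energy above the separated molecules at ωB97M-V/def2-TZVP//B3LYP-D3(BJ)/def2-SVP in the gas phase of the substituted carbon at carbon path and that of the substituted carbon at nitrogen path lie 0.6 kcal/mol apart, which counts as about the same. Can we put a name on the board beside that gap? The substituted carbon at nitrogen path and the substituted carbon at carbon path lie too close to name a winner.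

Next we look at the two rings themselves, each with the vinyl group and the ester group on C5. For these products, the reaction energy in electronic energy between the separate, relaxed molecules of the two sides at ωB97M-V/def2-TZVP//B3LYP-D3(BJ)/def2-SVP in the gas phase on the substituted carbon at nitrogen path, -43.3 kcal/mol, and that on the substituted carbon at carbon path, -44.1 kcal/mol, are about the same.

One comparison remains for us to read beside the barriers: the barrier in electronic energy above the separated molecules at B3LYP-D3(BJ)/def2-SVP in the gas phase on the substituted carbon at nitrogen path, 15.4 kcal/mol, is higher than that on the substituted carbon at carbon path, 14.3 kcal/mol.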